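`[CH:7]#[N+:4][S-:5].CCS(=O)(=O)[C:6]#[N:2]`

How far along its path does the saddle point of this step lie, and where does that place the step among others of its class?

An ethylsulfonyl group sits on C6 of the nitrile, and a single hydrogen sits on C7 of the other partner, as the reaction drawn here makes plain: `[CH:7]#[N+:4][S-:5].CCS(=O)(=O)[C:6]#[N:2]>>CCS(=O)(=O)[c:6]1[s:5][n:4][cH:7][n:2]1`. The step drawn here, read from left to right, is a 1,3-dipolar cycloaddition of a nitrile sulfide to a nitrile.

The nitrile sulfide `[CH:7]#[N+:4][S-:5]` is a chain of three heavy atoms, C7, N4 and S5. C7 and N4 are joined by a triple bond, N4 carries a positive formal charge and S5 carries a negative formal charge. The two ends of this chain are C7 and S5. The hydrogen on C7 is the one substituent of this partner, and N4 and S5 bear no group at all.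

The nitrile `CCS(=O)(=O)[C:6]#[N:2]` has its triple bond between C6 and N2. N2 is a bare terminal atom. C6 is bonded directly to the sulfur of the sulfonyl group, and that sulfur bears two oxygens and an ethyl group. The sulfonyl sulfur is therefore the neighbour of a reacting atom, and it takes no part in the bond changes.

Each end of the chain meets one atom of the nitrile. C7 is joined to N2, so C7-N2 forms as a new bond. S5 is joined to C6, so S5-C6 forms as a new bond in the same step. The carbon end of the nitrile sulfide thus goes to the bare nitrogen of the nitrile, and the sulfur end goes to the carbon that bears the sulfonyl group. Two bonds form and none breaks. C7-N4 drops from a triple bond to a ring bond, and N2-C6 does the same.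

The product `CCS(=O)(=O)[c:6]1[n:2][cH:7][n:4][s:5]1` has a five-membered ring of one sulfur, two nitrogens and two carbons, and it is drawn with no formal charges. Going round it, S5 is bonded to N4, N4 to C7, C7 to N2, N2 to C6, and C6 to S5. C6 stands between S5 and N2 and still bears the ethylsulfonyl group. C7 stands between N4 and N2 and still bears its hydrogen.

Counted from the complex of the two partners, the energies are electronic, at B3LYP-D3(BJ)/def2-SVP in the gas phase; how far a bond has come is measured by the share made of its change in Wiberg bond order from end to end of the path. The step has a barrier of 3.9 kcal/mol and a reaction energy of -57.3 kcal/mol. The saddle point has C7-N2 at 2.32 Å (bond order 0.19) and S5-C6 at 2.48 Å (bond order 0.29). On the mean the two forming bonds have come 17% of their way at the saddle point; the 55 steps of its class computed alike show a median of 20%, eight of ten between 17% and 22%: this step lies at the lower edge of that span, within a point of its end. Of these steps the half with a reaction energy of -51.7 kcal/mol or under has its saddle points at a median of 18%, the other half at 21%: in this class the bonds have come less far at the saddle points of the more downhill steps; this step is of the more downhill half. Beside two other classes computed alike, from the most downhill on, each with its median reaction energy and the median of how far the bonds have come at its saddle points: this step's class, 55 steps: -51.7 kcal/mol, 20%; a Chapman rearrangement, 126 steps: -18.7 kcal/mol, 46%; a 1,2-shift of silicon from carbon to oxygen in an acylsilane, 50 steps: +32.5 kcal/mol, 56%. On a next step of this step's class allow for 3 points to either side of the class's median: eight of ten or more of its steps lie within that; less far the more downhill that next step is.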